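Which bonds have to be made and broken in `CC[CH2:7][C:1]1([N+:5](=[O:9])[O-:2])CCCCC1>>CC[CH:7]=[C:1]1CCCCC1.[N:5](=[O:9])[OH:2]`? H7-O2 has to form, while H7-C7 and C1-N5 have to break. The step drawn here, read from left to right, is a five-centre loss of nitrous acid from a nitroalkane. The ring of the reactant has six members and stays whole in the drawing. C1 is the ring carbon that carries the nitro group through N5 and the chain through C7; O2 is bonded to N5 and H7 to C7. C7-C1 rises to a double bond in the product.

A sceptic asks next what the words "the barrier" refer to. One saddle point lies between these structures, yet a height needs a kind of energy, a zero, a level and a medium before it is a number at all. Which kind is meant? Counted from which structure? How far does the value move when one of these choices is changed?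

A convention has to come first: unless something else is named, an energy here is an electronic energy at ωB97M-V/def2-TZVP on geometries from B3LYP-D3(BJ)/def2-SVP in the gas phase and a barrier is counted from the reactant at its lowest located minimum. The calculation finds a 45.4 kcal/mol barrier in electronic energy above the reactant at its lowest located minimum at ωB97M-V/def2-TZVP//B3LYP-D3(BJ)/def2-SVP in the gas phase. What becomes of that number once the other kinds of energy are counted? With zero-point energy, the step has a 40.0 kcal/mol barrier in electronic energy with zero-point energy above the reactant at its lowest located minimum at ωB97M-V/def2-TZVP//B3LYP-D3(BJ)/def2-SVP in the gas phase. Enthalpy is the next kind to ask about, and there the step has a 40.5 kcal/mol barrier in enthalpy above the reactant at its lowest located minimum at ωB97M-V/def2-TZVP//B3LYP-D3(BJ)/def2-SVP in the gas phase. Free energy comes after that, and the step shows a 39.1 kcal/mol barrier in free energy (harmonic, 1 atm) above the reactant at its lowest located minimum at ωB97M-V/def2-TZVP//B3LYP-D3(BJ)/def2-SVP in the gas phase. Now the low modes have to be looked at, and their treatment yields a 39.2 kcal/mol barrier in free energy (low modes after Grimme, 1 atm) above the reactant at its lowest located minimum at ωB97M-V/def2-TZVP//B3LYP-D3(BJ)/def2-SVP in the gas phase. The standard state of a free energy for dissolved species is the reference concentration at which each species is counted. With that reference, the harmonic treatment yields a 39.1 kcal/mol barrier in free energy (harmonic, 1 M) above the reactant at its lowest located minimum at ωB97M-V/def2-TZVP//B3LYP-D3(BJ)/def2-SVP in the gas phase. The treatment of the low modes then yields a 39.2 kcal/mol barrier in free energy (low modes after Grimme, 1 M) above the reactant at its lowest located minimum at ωB97M-V/def2-TZVP//B3LYP-D3(BJ)/def2-SVP in the gas phase.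

A different question is what the level of theory does while the structures stay as they are. What do other levels give on the same geometries? On the geometries optimised at B3LYP-D3(BJ)/def2-SVP, the saddle point's and those of the minima on both sides, the barrier in electronic energy above the reactant at its lowest located minimum in the gas phase comes to 43.3 kcal/mol at B3LYP-D3(BJ)/def2-SVP, 42.6 kcal/mol at B3LYP/6-31G(d), 47.1 kcal/mol at M06-2X/def2-TZVP and 45.4 kcal/mol at ωB97M-V/def2-TZVP. And how far does each lie from the level of the geometries themselves? In electronic energy in the gas phase, the change from B3LYP-D3(BJ)/def2-SVP to B3LYP/6-31G(d)//B3LYP-D3(BJ)/def2-SVP moves the barrier, counted from the reactant at its lowest located minimum, by 0.7 kcal/mol: the two values count as about the same. In electronic energy in the gas phase, the change from B3LYP-D3(BJ)/def2-SVP to M06-2X/def2-TZVP//B3LYP-D3(BJ)/def2-SVP raises the barrier, counted from the reactant at its lowest located minimum, by 3.8 kcal/mol.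

What does a surrounding continuum do to the height? For one solvent there are two continuum models to ask. The barrier, counted from the reactant at its lowest located minimum, moves by 0.9 kcal/mol on the way from the gas phase into a conductor-like polarizable continuum model of acetonitrile, at B3LYP-D3(BJ)/def2-SVP, in electronic energy: the two values count as about the same. The barrier, counted from the reactant at its lowest located minimum, moves by 0.6 kcal/mol on the way from the gas phase into the SMD (solvation model based on density) continuum model of acetonitrile, at B3LYP-D3(BJ)/def2-SVP, in electronic energy: the two values count as about the same. The other solvent gets the same two questions. The barrier, counted from the reactant at its lowest located minimum, moves by 0.5 kcal/mol on the way from the gas phase into a conductor-like polarizable continuum model of toluene, at B3LYP-D3(BJ)/def2-SVP, in electronic energy: the two values count as about the same. The barrier, counted from the reactant at its lowest located minimum, moves by 0.5 kcal/mol on the way from the gas phase into the SMD (solvation model based on density) continuum model of toluene, at B3LYP-D3(BJ)/def2-SVP, in electronic energy: the two values count as about the same.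

Where does the step lead, on the way to `CCC=C1CCCCC1` and `O=NO`? The step shows a reaction energy that comes to 17.7 kcal/mol in electronic energy between the minima at the two ends of the path at B3LYP-D3(BJ)/def2-SVP in the gas phase. It also shows a reaction energy that comes to 15.8 kcal/mol in electronic energy between the minima at the two ends of the path at ωB97M-V/def2-TZVP//B3LYP-D3(BJ)/def2-SVP in the gas phase.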